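`CS[C:3](=[S:5])[O:7][c:6]1ccc(COC(C)=O)cc1`

C6-S5 has to form and C6-O7 has to break in `CS[C:3](=[S:5])[O:7][c:6]1ccc(COC(C)=O)cc1>>CS[C:3]([S:5][c:6]1ccc(COC(C)=O)cc1)=[O:7]`. The aryl ring leaves O7 and ends on S5, with C6 as its point of attachment. Around C3 the drawing changes too: O7-C3 rises to a double bond and C3-S5 drops to a single bond. The methylthio group on C3 and the ester side chain on the ring, opposite C6, are drawn alike on both sides. As drawn, from left to right, this step is a 1,3 shift of an aryl group from oxygen to sulfur in O-aryl thiono compounds.

How high is the saddle point between these two structures? Here the level is ωB97M-V/def2-TZVP//B3LYP-D3(BJ)/def2-SVP in the gas phase, energies are told in electronic energy and a barrier is measured from the reactant at its lowest located minimum, save where something else is named. The calculation places the saddle point at a barrier of 41.4 kcal/mol at ωB97M-V/def2-TZVP//B3LYP-D3(BJ)/def2-SVP in the gas phase, in electronic energy, above the reactant at its lowest located minimum.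

What becomes of that number when the kind of energy changes? Zero-point energy comes next, with a barrier of 39.7 kcal/mol at ωB97M-V/def2-TZVP//B3LYP-D3(BJ)/def2-SVP in the gas phase, in electronic energy with zero-point energy, above the reactant at its lowest located minimum. Enthalpy brings a barrier of 39.7 kcal/mol at ωB97M-V/def2-TZVP//B3LYP-D3(BJ)/def2-SVP in the gas phase, in enthalpy, above the reactant at its lowest located minimum. For the harmonic free energy, the step has a barrier of 40.5 kcal/mol at ωB97M-V/def2-TZVP//B3LYP-D3(BJ)/def2-SVP in the gas phase, in free energy (harmonic, 1 atm), above the reactant at its lowest located minimum. With the low modes treated after Grimme, the climb comes out as a barrier of 40.0 kcal/mol at ωB97M-V/def2-TZVP//B3LYP-D3(BJ)/def2-SVP in the gas phase, in free energy (low modes after Grimme, 1 atm), above the reactant at its lowest located minimum.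

What does the standard state do? A standard state fixes the reference at which a free energy is counted: a pressure for a gas, a concentration for a dissolved species. The harmonic treatment now gives a barrier of 40.5 kcal/mol at ωB97M-V/def2-TZVP//B3LYP-D3(BJ)/def2-SVP in the gas phase, in free energy (harmonic, 1 M), above the reactant at its lowest located minimum. The treatment of low modes after Grimme gives a barrier of 40.0 kcal/mol at ωB97M-V/def2-TZVP//B3LYP-D3(BJ)/def2-SVP in the gas phase, in free energy (low modes after Grimme, 1 M), above the reactant at its lowest located minimum.

From where is the climb counted? One molecule rearranges here, so no pair of partners enters the question. The path has a starting point of its own, and from it the calculation counts a barrier of 41.4 kcal/mol at ωB97M-V/def2-TZVP//B3LYP-D3(BJ)/def2-SVP in the gas phase, in electronic energy, above the minimum at the reactant end of the path.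

Where does the step lead? The step ends on a reaction energy of -13.3 kcal/mol at B3LYP-D3(BJ)/def2-SVP in the gas phase, in electronic energy, between the minima at the two ends of the path. It also shows a reaction energy of -14.7 kcal/mol at ωB97M-V/def2-TZVP//B3LYP-D3(BJ)/def2-SVP in the gas phase, in electronic energy, between the minima at the two ends of the path.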